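Consider the step `C[CH2:7][CH:8](O)[CH:9](N)[CH:1]=O>>N/[CH:9]=[CH:8]/O.C[CH2:7][CH:1]=O`, in which one molecule gives two. How high is the barrier, and where between the two sides does the transition state stand? The convention for the answer: what follows is electronic energy at B3LYP-D3/TZVP in the gas phase wherever nothing else is named, with each barrier counted from the reactant as the data set optimised it on its own. The energies are the RGD1 data set's own, at B3LYP-D3/TZVP; the set assigned the saddle point to this reaction with a trained classifier and reports no path followed from it at a DFT level; bond orders and charges are ours, at B3LYP-D3(BJ)/def2-SVP on the data set's geometries.

Which bonds change? In the reactant `C[CH2:7][CH:8](O)[CH:9](N)[CH:1]=O` the four carbons C7, C8, C9 and C1 make a chain, with the hydroxyl group on C8, the amino group on C9 and the aldehyde oxygen on C1. In the products C7 is bonded to C1, in `C[CH2:7][CH:1]=O`, and C8 and C9 stay with each other in `N/[CH:9]=[CH:8]/O`. So C7-C1 forms, C8-C7 breaks, C9-C1 breaks, and C8-C9 rises to a double bond. The four reacting atoms make a ring of four at the saddle point.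

What would one guess for the height of the barrier? The forecaster reasoned that this is an exchange of single bonds among saturated carbons in a four-membered ring, with no hydrogen relayed and no lone pair bridging the ring, though it was mistaken to count C1, a carbonyl carbon, as saturated. It reasoned that the ring's orbital symmetry would be unfavourable, so that the barrier should be very large. The forecaster thought that the amino, hydroxyl and carbonyl groups would change this only slightly. It also expected the products to lie above the reactant, which should push the barrier up further.

For the climb the calculation gives a barrier of 78.6 kcal/mol in electronic energy at B3LYP-D3/TZVP in the gas phase (above the reactant as the data set optimised it on its own). On the height: the blind forecast of 68.0 kcal/mol for the barrier in electronic energy at B3LYP-D3/TZVP in the gas phase (above the reactant as the data set optimised it on its own) came out 10.6 kcal/mol too low. Between the two sides the calculation gives a reaction energy of 21.7 kcal/mol in electronic energy at B3LYP-D3/TZVP in the gas phase (between the molecules of the two sides, each as the data set optimised it on its own). For the way back it gives a 56.9 kcal/mol reverse barrier in electronic energy at B3LYP-D3/TZVP in the gas phase (above the separate products, each as the data set optimised it on its own).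

What would one guess for the geometry of the ring? The forecaster argued that the amino lone pair would push on the carbon giving up C1, so that the old bond to C1 should be somewhat further gone than the new one is made. It reasoned that C7 is unactivated, so that the new bond should be long and weak. The forecaster pictured the formyl unit bridging two carbons at long distance.

At the saddle point the calculation finds 1.94 Å for C7-C1 and 2.35 Å for C8-C7 and 1.64 Å for C9-C1 at the transition state. On the new bond: the forecast of 2.15 Å for C7-C1 came out 0.21 Å too long. On the bond from C9 to the formyl carbon: the forecast of 2.20 Å for C9-C1 came out 0.56 Å too long.

How far has each bond come? A word on terms: by bond order is meant the Wiberg bond order in the IAO basis, by charge the IAO charge, at B3LYP-D3(BJ)/def2-SVP on the data set's geometries. The calculation shows C7-C1 with a bond order of 0.55 at the transition state and C8-C7 with a bond order of 0.24, beside C9-C1 with a bond order of 0.76. In shares of the change, C7-C1 has made 55% of its change in bond order, C8-C7 has made 76% of its change in bond order, and C9-C1 has made 21% of its change in bond order. At the transition state, C7-C1 is further along than C9-C1. The guess that the old bond to C1 would be further gone than the new one is made did not hold. C8-C7 is further along than C9-C1 at the transition state. The calculation also gives C8-C9 with a bond order of 1.08 at the transition state.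

How evenly do the bonds share the change, and where does the saddle point stand? The calculation gives a synchronicity of 0.71 at the transition state. On the average, the three forming and breaking bonds have made 50% of their change in bond order on average at the transition state.

The answer: a barrier of 78.6 kcal/mol in electronic energy at B3LYP-D3/TZVP in the gas phase (above the reactant as the data set optimised it on its own); a central transition state.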